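In `CCOc1ccc(-[c:1]2[n:8][n:3][n:5](C)[n:2]2)cc1>>CCOc1ccc([C:1]#[N+:2][N-:5]C)cc1.[N:8]#[N:3]` there are four bonds to account for: C1-N8 and N5-N3 break, while C1-N2 and N3-N8 remain in place and change their order. As drawn, from left to right, this step is a loss of dinitrogen from a 2,5-disubstituted tetrazole to a nitrile imine.

The reactant, `CCOc1ccc(-[c:1]2[n:8][n:3][n:5](C)[n:2]2)cc1`, holds a five-membered ring of one carbon atom and four nitrogen atoms. Going round that ring from the carbon, the atoms run C1, N8, N3, N5, N2 and back to C1. C1 bears the aryl group, a benzene ring with an ethoxy group para to the point of attachment. N5 bears the methyl group. N8, N3 and N2 carry no substituent, which leaves C1 flanked by two bare nitrogens, N8 and N2, and N5 flanked by two bare nitrogens, N3 and N2. The oxygen of the ethoxy group is bonded to none of the labelled atoms.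

Cutting C1-N8 and N5-N3 divides the ring into two fragments. One holds N8 and N3, neighbours in the ring, and it departs as dinitrogen, `[N:8]#[N:3]`, with N3-N8 drawn as a triple bond and no substituent on either atom. The other holds C1, N2 and N5 in an open chain, `CCOc1ccc([C:1]#[N+:2][N-:5]C)cc1`. In that chain the aryl group remains on C1, C1-N2 is drawn as a triple bond, N2 has a formal positive charge, and N5 has a formal negative charge and still bears the methyl group. C1 has three neighbours in the reactant, the aryl carbon, N8 and N2, and keeps the aryl carbon and N2 in the nitrile imine. N5 likewise has three neighbours in the reactant, the methyl carbon, N3 and N2, and keeps the methyl carbon and N2. Between atoms that were apart in the reactant, nothing new is joined: one molecule goes in and two come out.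

How far have C1-N8 and N5-N3 come at the saddle point, and where does that place this step among others of its class?

A bond's progress is the share made of its change in Wiberg bond order from end to end of the path; the energies, electronic, in the gas phase, at B3LYP-D3(BJ)/def2-SVP, count from the minimum at the reactant end of the path. The step has a barrier of 43.9 kcal/mol and a reaction energy of +24.8 kcal/mol. The saddle point in numbers: C1-N8 1.83 Å (bond order 0.51) and N5-N3 2.12 Å (bond order 0.36). At the saddle point the two breaking bonds have come 68% of their way on the mean; its class, 74 steps computed alike, has a median of 68%, with eight of ten from 67% to 71%: this step lies at that median. These steps split at their median reaction energy, +20.4 kcal/mol: the less uphill half has its saddle points at a median of 68%, the other half at 69%: within a point of each other: in this class the two halves do not part; this step is of the more uphill half. Three classes computed alike, in the order of their median reaction energies, each with that median and with the median of how far the bonds have come at its saddle points: 223 steps of the kind a 1,3-dipolar cycloaddition of a nitrone to an alkyne: -43.3 kcal/mol, 31%; 657 steps of the kind a 1,3-dipolar cycloaddition of a diazo compound to an alkene: -23.3 kcal/mol, 34%; this step's own class, 74 steps: +20.4 kcal/mol, 68%. Eight of ten or more of the steps of this step's class keep within 3 points of its median; allow for as much on a next step of the class. At the more reliable ωB97M-V/def2-TZVP the median reaction energy for the 1,3-dipolar cycloaddition of a diazo compound to an alkene would be about -31 kcal/mol in place of -23.3 kcal/mol.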